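Which groups sit at the reacting atoms? The reaction as drawn is `C[Se@@:8](=[O:2])[CH2:3][CH2:9]C(F)(F)F>>C[Se:8][OH:2].FC(F)(F)[CH:9]=[CH2:3]`.

The step drawn here, read from left to right, is a selenoxide syn elimination.

Selenium Se8 carries a methyl group, the oxygen O2 and the methylene carbon C3. C3 is joined to C9, and C9 bears the trifluoromethyl group, the hydrogen H9 and one further hydrogen.

Which bonds change? H9 passes from C9 to O2: H9-C9 breaks and H9-O2 forms. C3-Se8 breaks as well. C9-C3 rises to a double bond, and Se8-O2 drops to a single bond.

What leaves the step? Two molecules: a selenenic acid, in which Se8 bears the methyl group and the hydroxyl group of O2 and the former H9, and an alkene with the trifluoromethyl group on C9 and a methylene end at C3.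

What shape do the reacting atoms take at the saddle point? There Se8, O2, H9, C9 and C3 form a ring of five atoms.

The geometries are those optimised in the gas phase, and a solvent model enters by single-point energies on them; each barrier stands above the reactant at its lowest located minimum; the level is B3LYP-D3(BJ)/def2-SVP throughout, and the kind of energy is electronic. The barrier of this step is 15.7 kcal/mol in the gas phase, 17.9 kcal/mol in a conductor-like polarizable continuum model of acetonitrile, a shift of +2.2 kcal/mol with the change of medium. Across the 134 steps counted in this class, the median of the shifts is +2.1 kcal/mol, and +0.8 kcal/mol to +3.0 kcal/mol is the span of eight in ten; this step is one of the counted; it lies within that span. With a further step of the class in view, the class's rule gives that step's barrier in the conductor-like model of acetonitrile as the one in the gas phase plus 2.1 kcal/mol, in most cases within 1.3 kcal/mol, the span's greatest distance from the median; that margin is on the change of medium alone; with 1.3 kcal/mol of margin on 2.1 kcal/mol, eight cases of ten share the sign of the shift, while its size runs from +0.8 kcal/mol to +3.0 kcal/mol. For the step at hand, 15.7 kcal/mol plus 2.1 kcal/mol gives 17.8 kcal/mol; the barrier computed in the conductor-like model of acetonitrile is 17.9 kcal/mol, and that leaves 0.1 kcal/mol, inside the margin; had nothing been added, 2.2 kcal/mol would lie between the two.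

How often such an estimate holds was counted on some computed cases of the class; for further cases it may hold less often.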